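A student asks: in `CC(C)(C)C[C:5](C)=[O+:1][BH3-:8]>>CC(C)(C)C[C@H:5](C)[O:1][BH2:8]`, which bonds have to change, and how far does the barrier of this step depend on the kind of calculation behind it?

H8-C5 has to be made and B8-H8 has to be broken. As drawn, from left to right, this step is a hydride shift from boron to carbon in the Lewis adduct of a borane and a carbonyl compound. The reactant is a single species, a ketone bound through its oxygen, O1, to the boron of a borane, B8. Let us read it from the carbonyl end. C5 is the carbonyl carbon. It has a double bond to O1 and carries two carbon groups: a methyl group and a methylene that leads on to a tert-butyl group. That gives C5 three neighbours as drawn. O1 bears a positive formal charge and has two neighbours, C5 and B8. B8 bears a negative formal charge and has four neighbours: O1, H8 and two further hydrogens. Of the three hydrogens on boron, H8 is the one that moves, and the other two stay on B8. The methyl group and the tert-butyl group carry no label of the reaction. In the same step, C5-O1 drops to a single bond. O1-B8 is drawn as a single bond on both sides of the arrow. The product is a neutral molecule with a new H8-C5 bond: C5 now bears the former H8, O1, the methyl group and the methylene, four different groups, drawn with a defined configuration, while B8 bears O1 and two hydrogens.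

Both barriers are electronic energies in the gas phase, counted from the reactant at its lowest located minimum, on geometries from B3LYP-D3(BJ)/def2-SVP. This step's barrier reads 17.1 kcal/mol at B3LYP-D3(BJ)/def2-SVP and 16.2 kcal/mol at B3LYP-D3(BJ)/def2-TZVP, a move by -0.9 kcal/mol. Eight of ten of the 30 steps of its class computed alike show a move between -1.2 kcal/mol and -0.4 kcal/mol, with a median of -0.7 kcal/mol: this step lies inside that span. What to allow for on a next step of this class computed alike: 0.5 kcal/mol around the barrier at B3LYP-D3(BJ)/def2-SVP with the class's median added, as in eight of ten or more of these steps. Tried on this step: 16.4 kcal/mol expected, 16.2 kcal/mol found at B3LYP-D3(BJ)/def2-TZVP: off by 0.2 kcal/mol, inside the allowance.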